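The bonds to make and break stand in this drawing, `c1ccc([C:5]2=[CH:13][CH:1]=[CH:7][CH2:11][CH2:4]2)nc1.[CH:10]#[CH:3]>>c1ccc(-[c:5]2[cH:4][cH:11][cH:7][cH:1][cH:13]2)nc1.[CH2:10]=[CH2:3]`: H11-C10 and H4-C3 form, H11-C11 and C4-H4 break. The step drawn here, read from left to right, is a transfer of two hydrogens from a cyclohexadiene to an alkyne, drawn as one step.

Read the left side with me. The six-membered ring of `[CH:1]1=[CH:7][CH2:11][CH2:4][C:5](c2ccccn2)=[CH:13]1` carries a pyridine ring on C5, and C4 is bonded to C5. C11 is bonded to C4, so H11 and H4 leave from neighbouring ring carbons. The partner `[CH:10]#[CH:3]` has just two carbons, C10 and C3: C10 takes H11 and C3 takes H4. What comes out on the right? The ring now belongs to `c1ccc(-c2ccccn2)cc1`, a benzene ring joined to the pyridine ring, and the alkyne has become `C=C`.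

Now the open questions. How high is the saddle point of this step? Is that height one number, or does it depend on which energy you quote? And what happens to it when the same structures go to another level of theory?

Unless something else is named, barriers are counted from the separated molecules and given in electronic energy, in the gas phase, at ωB97M-V/def2-TZVP//B3LYP-D3(BJ)/def2-SVP. So how high is it? The calculation finds a 32.3 kcal/mol barrier above the separated molecules, in electronic energy at ωB97M-V/def2-TZVP//B3LYP-D3(BJ)/def2-SVP in the gas phase.

That is the bare electronic energy, and from here you walk through the other kinds. Zero-point energy is the vibrational energy that a molecule keeps even at absolute zero. Include it and you arrive at a 29.8 kcal/mol barrier above the separated molecules, in electronic energy with zero-point energy at ωB97M-V/def2-TZVP//B3LYP-D3(BJ)/def2-SVP in the gas phase. Enthalpy is the next stop, with a 28.8 kcal/mol barrier above the separated molecules, in enthalpy at ωB97M-V/def2-TZVP//B3LYP-D3(BJ)/def2-SVP in the gas phase. What about free energy? The harmonic treatment brings you to a 39.9 kcal/mol barrier above the separated molecules, in free energy (harmonic, 1 atm) at ωB97M-V/def2-TZVP//B3LYP-D3(BJ)/def2-SVP in the gas phase. Handle the low modes after Grimme and you have a 40.1 kcal/mol barrier above the separated molecules, in free energy (low modes after Grimme, 1 atm) at ωB97M-V/def2-TZVP//B3LYP-D3(BJ)/def2-SVP in the gas phase. Now change the standard state. The harmonic treatment then comes to a 38.0 kcal/mol barrier above the separated molecules, in free energy (harmonic, 1 M) at ωB97M-V/def2-TZVP//B3LYP-D3(BJ)/def2-SVP in the gas phase. With the low modes after Grimme, the same switch leaves you with a 38.2 kcal/mol barrier above the separated molecules, in free energy (low modes after Grimme, 1 M) at ωB97M-V/def2-TZVP//B3LYP-D3(BJ)/def2-SVP in the gas phase.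

Next, keep the structures and change the method. Keeping the structures of the saddle point and of the minima on both sides as B3LYP-D3(BJ)/def2-SVP gave them, the barrier in electronic energy above the separated molecules in the gas phase is 21.5 kcal/mol at B3LYP-D3(BJ)/def2-SVP, 25.5 kcal/mol at B3LYP-D3(BJ)/def2-TZVP, 31.9 kcal/mol at M06-2X/def2-TZVP, 18.7 kcal/mol at PBE0-D3(BJ)/def2-SVP and 32.3 kcal/mol at ωB97M-V/def2-TZVP. How do those values look from the level of the geometries? Against that reference, going from B3LYP-D3(BJ)/def2-SVP to B3LYP-D3(BJ)/def2-TZVP//B3LYP-D3(BJ)/def2-SVP, in electronic energy in the gas phase, raises the barrier, counted from the separated molecules, by 4.0 kcal/mol. On the same reference, going from B3LYP-D3(BJ)/def2-SVP to M06-2X/def2-TZVP//B3LYP-D3(BJ)/def2-SVP, in electronic energy in the gas phase, raises the barrier, counted from the separated molecules, by 10.4 kcal/mol. Finally, going from B3LYP-D3(BJ)/def2-SVP to PBE0-D3(BJ)/def2-SVP//B3LYP-D3(BJ)/def2-SVP, in electronic energy in the gas phase, lowers the barrier, counted from the separated molecules, by 2.8 kcal/mol.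

Where does the step lead? The step has a reaction energy of -52.3 kcal/mol between the minima at the two ends of the path, in electronic energy at B3LYP-D3(BJ)/def2-SVP in the gas phase. The step shows a reaction energy of -48.5 kcal/mol between the minima at the two ends of the path, in electronic energy at ωB97M-V/def2-TZVP//B3LYP-D3(BJ)/def2-SVP in the gas phase.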